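`CC(C)(c1c(F)c(F)c(F)c(F)c1F)[C:4]#[CH:6].C[S:2][OH:7]>>CC(C)(c1c(F)c(F)c(F)c(F)c1F)/[CH:4]=[CH:6]/[S@:2](C)=[O:7]`

`CCC(C)(C)[C:4]#[CH:6].C[S:2][OH:7]>>CCC(C)(C)/[CH:4]=[CH:6]/[S@:2](C)=[O:7]`

The pair shown is made of two reactions of a single class: each time, from left to right as drawn, a syn addition of a sulfenic acid to an alkyne over five centres, giving the vinyl sulfoxide.

The single change between the two structures is one group: the pentafluorophenyl member carries a pentafluorophenyl ring where the ethyl member carries an ethyl group. The left-hand side of each reaction holds two molecules. One is a terminal alkyne, in which C4 and C6 are joined by a triple bond, C6 bears a hydrogen, and C4 bears a quaternary carbon with two methyl groups and the changed group. The other is a sulfenic acid, the same molecule in both members: S2 bears a methyl group and is joined to O7, and O7 bears H7. The right-hand side of each reaction holds one molecule, the vinyl sulfoxide. For both members, two bonds form and one breaks: C4-H7 and C6-S2 are new, and O7-H7 is lost. The bond between C4 and C6 is drawn triple on the left-hand side and double on the right-hand side, and the sulfur-oxygen bond is drawn single on the left-hand side and double on the right-hand side. The pentafluorophenyl ring is attached to the quaternary carbon through a ring carbon, and the ethyl group through its methylene carbon. On both sides of each reaction that quaternary carbon is joined to C4, and it is the one atom between the changed group and C4.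

Either member's reaction energy is a difference between the separate, relaxed molecules of the two sides: right-hand side less left-hand side; lower means further towards the negative; at 1.0 kcal/mol or less apart, two reaction energies are too close to call; the reaction energies compared are electronic ones, from the single level B3LYP-D3(BJ)/def2-SVP; reactants and products keep their gas-phase structures, and the solvent model is applied to these in a single-point calculation.

Taken in the gas phase, the reaction energy is -27.7 kcal/mol in the pentafluorophenyl member's case and -25.9 kcal/mol in the ethyl member's; the two differ by 1.8 kcal/mol, with the pentafluorophenyl member the lower.

In a conductor-like polarizable continuum model of toluene the reaction energy of the pentafluorophenyl member is -27.5 kcal/mol and that of the ethyl member -25.6 kcal/mol; the pentafluorophenyl member's reaction energy is the lower of the two, by 1.9 kcal/mol.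

The difference, the ethyl member's reaction energy less the pentafluorophenyl member's, is itself a reaction energy: that of a formal exchange, the ethyl member's reaction run forwards and the pentafluorophenyl member's run backwards.

As the medium changes, the pentafluorophenyl member's reaction energy shifts by +0.2 kcal/mol, the ethyl member's by +0.3 kcal/mol; that takes the difference from +1.8 kcal/mol to +1.9 kcal/mol: a change of 0.1 kcal/mol.

Within the class (279 counted pairs from 200 reactions), 0.3 kcal/mol is the median size of a difference's change, 0.6 kcal/mol that of a reaction energy's shift; in eight pairs out of ten the change is 0.5 kcal/mol or less; ranking is possible in the gas phase for 191 pairs: in the conductor-like model of toluene the ranking comes out the same in 181, opposite in none, too close to call in 10; this pair is one of the pairs counted for the class.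

If a pair is a new one of this class, take the difference as it stands in the gas phase and use that value in the conductor-like model of toluene: eight pairs out of ten stay within 0.5 kcal/mol; the lower member stays the lower in 181 of 191 pairs that can be ranked; a difference changes by 0.3 kcal/mol in the median, a reaction energy on its own shifts by 0.6 kcal/mol: at least twice as much; agreement between the two settings is counted; the accuracy of the continuum model is a separate matter.

The rule, applied to this pair, misses by 0.1 kcal/mol, within the 0.5 kcal/mol allowed; in the gas phase as in the conductor-like model of toluene, the lower reaction energy belongs to the pentafluorophenyl member.

How often such an estimate holds was counted on some computed cases of the class; for further cases it may hold less often.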